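Student: How far does the barrier of this step differ from one level of theory to the next?

Tutor: Let us begin with the drawing, `CO[C@@H:9]1[C:2](=O)[CH:5]=[C:8]1CC(C)C>>CO/[CH:9]=[C:8](/CC(C)C)[CH:5]=[C:2]=O`. The left side holds a four-membered ring. C9 carries a methoxy group and a hydrogen, C2 next to it is the carbonyl carbon, C8 on the other side of C9 carries an isobutyl group, and C5 bears a hydrogen and a double bond to C8. On the right side the ring is gone: C2 has double bonds to oxygen and to C5, and C9, with its methoxy group, has a double bond to C8, which keeps the isobutyl group. Set the two sides against each other: C2-C9 breaks, C2-C5 rises to a double bond, C8-C9 rises to a double bond, and C5-C8 drops to a single bond.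

As drawn, from left to right, this step is an electrocyclic ring opening of a cyclobutenone to a vinylketene.

The saddle point and the minima on both sides were optimised at B3LYP-D3(BJ)/def2-SVP, and every other level here is a single point on those geometries. What does going to each of the other levels do to the barrier, and how high does the saddle point stand at each? What follows is electronic energy at B3LYP-D3(BJ)/def2-SVP in the gas phase wherever nothing else is named, with each barrier counted from the reactant at its lowest located minimum.

Begin with the level that keeps the basis set of the geometry's own level and changes the functional. Set against B3LYP-D3(BJ)/def2-SVP, PBE0-D3(BJ)/def2-SVP//B3LYP-D3(BJ)/def2-SVP raises the barrier, counted from the reactant at its lowest located minimum, by 2.3 kcal/mol, both in electronic energy in the gas phase. Then keep that functional and change the basis set. Set against B3LYP-D3(BJ)/def2-SVP, PBE0-D3(BJ)/def2-TZVP//B3LYP-D3(BJ)/def2-SVP moves the barrier, counted from the reactant at its lowest located minimum, by 1.0 kcal/mol, which counts as about the same, both in electronic energy in the gas phase. Last comes a different functional on that same basis set. Set against B3LYP-D3(BJ)/def2-SVP, ωB97M-V/def2-TZVP//B3LYP-D3(BJ)/def2-SVP raises the barrier, counted from the reactant at its lowest located minimum, by 3.5 kcal/mol, both in electronic energy in the gas phase.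

Now for the heights themselves, in the same order. In the calculation, the barrier in electronic energy above the reactant at its lowest located minimum in the gas phase, always with the saddle point and the minima on both sides as optimised at B3LYP-D3(BJ)/def2-SVP, comes to 35.4 kcal/mol at B3LYP-D3(BJ)/def2-SVP, 37.7 kcal/mol at PBE0-D3(BJ)/def2-SVP, 36.4 kcal/mol at PBE0-D3(BJ)/def2-TZVP and 38.9 kcal/mol at ωB97M-V/def2-TZVP.

What about the two ends of the step, the ring on the left and the open chain on the right? The calculation arrives at a reaction energy in electronic energy between the separate, relaxed molecules of the two sides at B3LYP-D3(BJ)/def2-SVP in the gas phase that comes to -4.8 kcal/mol. Beside it stands a reaction energy in electronic energy between the separate, relaxed molecules of the two sides at PBE0-D3(BJ)/def2-SVP//B3LYP-D3(BJ)/def2-SVP in the gas phase that comes to -0.6 kcal/mol. Next comes a reaction energy in electronic energy between the separate, relaxed molecules of the two sides at PBE0-D3(BJ)/def2-TZVP//B3LYP-D3(BJ)/def2-SVP in the gas phase that comes to -1.9 kcal/mol. The list closes with a reaction energy in electronic energy between the separate, relaxed molecules of the two sides at ωB97M-V/def2-TZVP//B3LYP-D3(BJ)/def2-SVP in the gas phase that comes to -2.3 kcal/mol.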